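On seeing `CC[CH:1]=[C:2]=O.CCC(C)=[C:5]=[O:4]>>CC/C(C)=[C:5]1\[C@@H:1](CC)[C:2](=O)[O:4]1`, the forecaster reasoned that C1 would be the electron-rich end of its ketene and would attack C5. As drawn, from left to right, this step is a [2+2] cycloaddition of two ketenes to a 4-alkylidene beta-lactone (the diketene type). Partner A is `CC[CH:1]=[C:2]=O`, which bears C1 and C2, and partner B is `CCC(C)=[C:5]=[O:4]`, which bears O4 and C5. The drawn product holds a four-membered ring, with a carbonyl group in the ring and a double bond leading out of it. C1-C5 and C2-O4 are the two new bonds.

The forecaster saw C5 as the electron-poor centre of its ketene. It pictured C2 and O4 still apart during the attack, with their bond closing only as the system relaxed toward the ring. The forecaster reasoned that the two alkyl groups beside C5 would hinder approach and make C5 less electrophilic, and that the ethyl group next to C1 would make C1 more nucleophilic. It judged that these effects would roughly offset. The forecaster reasoned that the height of the barrier should rest on that balance. It expected C1-C5 to be fairly short at the saddle point and C2-O4 to stay long. The forecaster argued that trading two cumulene pi bonds for two sigma bonds would keep the transition state from being very early. The forecaster concluded that the transition state would be central overall, with one bond well developed and the other barely begun.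

Three questions come next: how high the climb is, how long the new bonds are at the top of it, and how far each has come. What follows is electronic energy at ωB97M-V/def2-TZVP on geometries from B3LYP-D3(BJ)/def2-SVP in the gas phase wherever nothing else is named, with each barrier counted from the separated molecules. The cost of the step can be split by partner. The 14.4 kcal/mol of electronic energy to distort partner A, the 37.0 kcal/mol of electronic energy to distort partner B and the electronic interaction energy of -34.5 kcal/mol between them add up to the barrier of 16.9 kcal/mol in electronic energy above the separated molecules at B3LYP-D3(BJ)/def2-SVP in the gas phase. The orbitals of the two partners are the next thing to look at. The gap from the HOMO of partner A to the LUMO of partner B at B3LYP-D3(BJ)/def2-SVP, 5.5 eV, is larger than the gap from the HOMO of partner B to the LUMO of partner A at B3LYP-D3(BJ)/def2-SVP, 4.9 eV. The medium is worth a look too. Going from the gas phase to the SMD (solvation model based on density) continuum model of toluene at B3LYP-D3(BJ)/def2-SVP, in electronic energy, lowers the barrier, counted from the separated molecules, by 1.4 kcal/mol. Going from the gas phase to the SMD (solvation model based on density) continuum model of acetonitrile at B3LYP-D3(BJ)/def2-SVP, in electronic energy, lowers the barrier, counted from the separated molecules, by 5.2 kcal/mol. Now the barrier itself, across the functionals. The barrier in electronic energy above the separated molecules in the gas phase, always with the saddle point and the minima on both sides as optimised at B3LYP-D3(BJ)/def2-SVP, comes to 16.9 kcal/mol at B3LYP-D3(BJ)/def2-SVP, 21.2 kcal/mol at M06-2X/def2-TZVP, 15.4 kcal/mol at PBE0-D3(BJ)/def2-TZVP, 18.5 kcal/mol at ωB97X-D/def2-SVP and 19.6 kcal/mol at ωB97M-V/def2-TZVP. The blind forecast of 23.0 kcal/mol for the barrier in electronic energy above the separated molecules at ωB97M-V/def2-TZVP//B3LYP-D3(BJ)/def2-SVP in the gas phase lies 3.4 kcal/mol over the calculated value.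

Then the geometry. On the carbon-carbon side, the calculation has a C1-C5 distance of 1.61 Å at the transition state, and the forecast of 2.15 Å for C1-C5 is 0.54 Å longer than the calculated value. For the carbon-oxygen contact, the optimised structure has a C2-O4 distance of 2.43 Å. The forecast of 2.50 Å for C2-O4 is 0.07 Å longer than the calculated value and counts as a hit. Next come a C1-C5 distance of 1.51 Å at the product end of the path and a C2-O4 distance of 1.38 Å.

That leaves the bonding itself. Charges are IAO charges and bond orders are Wiberg bond orders in the IAO basis, at B3LYP-D3(BJ)/def2-SVP. The two new bonds carry a C1-C5 bond order of 0.77 at the transition state and a C2-O4 bond order of 0.15. C1-C5 has made 78% of its change in bond order, and C2-O4 has made 15% of its change in bond order. On average the two forming bonds stand at 46% of their change in bond order. As to the overall position, the blind forecast that the transition state would be central holds: this is a central transition state.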